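`CC(=O)/[CH:9]=[N+:8](/C)[O-:4].CO[C:1]#[CH:6]>>CO[C:1]1=[CH:6][O:4][N:8](C)[C@@H:9]1C(C)=O`

`CC(=O)/[CH:9]=[N+:8](/C)[O-:4].Br[C:1]#[CH:6]>>CC(=O)[C@H:9]1[N:8](C)[O:4][CH:6]=[C:1]1Br`

The pair shown is made of two reactions of a single class: each time, from left to right as drawn, a 1,3-dipolar cycloaddition of a nitrone to an alkyne.

A single group separates the two reactions: the methoxy member has a methoxy group on C1, and the bromo member has a bromine atom there. The left-hand side of each reaction holds two separate molecules. One is the nitrone, common to both members, with C9 doubly bonded to N8, a positive formal charge on N8 and a negative formal charge on O4; C9 also carries an acetyl group, and N8 a methyl group. The other is the alkyne, in which C1 is triply bonded to C6, and C6 carries a hydrogen atom. The right-hand side of each reaction holds one molecule, a ring of five atoms: C1, C6, O4, N8 and C9. Two bonds stand there that the left-hand side lacks, the new bonds C9-C1 and O4-C6. No link between two atoms is gone. C9-N8 drops to a single bond, C1-C6 drops to a double bond, and the formal charges on N8 and O4 are gone. The varied group sits directly on C1 on both sides, an atom whose bonds change: on the left on an alkyne carbon, on the right on a ring carbon.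

The structures of reactants and products were optimised once, at B3LYP-D3(BJ)/def2-SVP, and both levels use them; neither the kind of energy nor the medium changes: each number is an electronic reaction energy in the gas phase; reaction energies are ranked with their signs, the more negative being the lower, and not ranked at 1.0 kcal/mol or less apart; either member's reaction energy is a difference between the separate, relaxed molecules of the two sides: right-hand side less left-hand side.

The reaction energies at B3LYP-D3(BJ)/def2-SVP are -49.7 kcal/mol (the methoxy member) and -50.3 kcal/mol (the bromo member): a difference of 0.6 kcal/mol, too close to call.

The methoxy member's reaction energy at B3LYP-D3(BJ)/def2-TZVP amounts to -43.2 kcal/mol, the bromo member's to -44.3 kcal/mol: a difference of 1.1 kcal/mol, and the bromo member lies lower.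

Run the bromo member's reaction forwards and the methoxy member's backwards, on paper: the energy of that exchange is the bromo member's reaction energy less the methoxy member's.

The shifts from B3LYP-D3(BJ)/def2-SVP to B3LYP-D3(BJ)/def2-TZVP are +6.5 kcal/mol (the methoxy member) and +6.0 kcal/mol (the bromo member): the difference goes from -0.6 kcal/mol to -1.1 kcal/mol, a change of 0.5 kcal/mol.

From 461 reactions of this class 482 pairs were formed and counted: a pair's difference changes by a median of 0.6 kcal/mol, against 7.5 kcal/mol for a reaction energy alone, both as sizes; in eight pairs out of ten the change is 1.1 kcal/mol or less; of 315 pairs with a lower member at B3LYP-D3(BJ)/def2-SVP, that member is still the lower at B3LYP-D3(BJ)/def2-TZVP in 285, the other one in none, and the call is too close in 30; this pair was itself counted for the class.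

Given a further pair from this class, take the difference at B3LYP-D3(BJ)/def2-TZVP to be its value at B3LYP-D3(BJ)/def2-SVP: within 1.1 kcal/mol of that value eight times out of ten; the lower member stays the lower in 285 of 315 pairs that can be ranked; single reaction energies are shifted at least twice as much, 7.5 kcal/mol against 0.6 kcal/mol in the median; agreement between the two settings is counted; the accuracy of either level is a separate matter.

Carried over unchanged, this pair's difference would be off by 0.5 kcal/mol, within the 1.1 kcal/mol allowed; the call is too close at B3LYP-D3(BJ)/def2-SVP; at B3LYP-D3(BJ)/def2-TZVP the lower reaction energy belongs to the bromo member.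

How often such an estimate holds was counted on some computed cases of the class; for further cases it may hold less often.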